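A: The problem: for `C/[C:4](O)=[N:2]\[NH:5][CH:8]=O>>C[C:4]1(O)[N:2]([CH:8]=O)[NH:5]1`, how high is the barrier, and what is the reaction energy? Energies are given in electronic energy at B3LYP-D3/TZVP in the gas phase, unless something else is named, and a barrier is counted from the reactant as the data set optimised it on its own. The energies are the RGD1 data set's own, at B3LYP-D3/TZVP; the set assigned the saddle point to this reaction with a trained classifier and reports no path followed from it at a DFT level; bond orders and charges are ours, at B3LYP-D3(BJ)/def2-SVP on the data set's geometries.

B: Read the structures to me. What is bonded to what in the reactant?

A: C4 carries a methyl group and a hydroxyl group and is drawn with a double bond to N2. N2 is bonded to N5, and N5 carries a hydrogen and the formyl carbon C8. In the product C4, N2 and N5 make a ring of three atoms, and the formyl group stands on N2.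

B: Then which bonds change?

A: N5-C4 forms, which closes the small ring. C8-N2 forms and N5-C8 breaks, so the formyl group changes its nitrogen. C4-N2 drops to a single bond.

B: The reacting atoms are C4, N2, N5 and C8. What kind of transition state holds all of that?

A: The four atoms form a ring of four at the saddle point. Before any bond order is quoted, a word on definitions: bond orders are Wiberg bond orders in the IAO basis and charges are IAO charges, at B3LYP-D3(BJ)/def2-SVP on the data set's geometries.

B: How close are the atoms of the three forming and breaking bonds?

A: The calculation gives 1.53 Å for N5-C4 and 1.78 Å for C8-N2 and 1.56 Å for N5-C8 at the transition state.

B: And how far has each bond come?

A: For the ring closure, N5-C4 has made 84% of its change in bond order. For the formyl shift, C8-N2 has made 40% of its change in bond order, and N5-C8 has made 41% of its change in bond order.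

B: What about the former double bond?

A: The calculation gives C4-N2 with a bond order of 1.05.

B: Where does the saddle point stand between the two sides, and how evenly do the bonds change?

A: On average the three forming and breaking bonds stand at 55% of their change in bond order, and this is a central transition state. The calculation also gives a synchronicity of 0.74 at the transition state.

B: Now the energies. How high is the climb?

A: The calculation gives a 65.8 kcal/mol barrier in electronic energy at B3LYP-D3/TZVP in the gas phase (above the reactant as the data set optimised it on its own).

B: And the product against the reactant?

A: The calculation gives a reaction energy of 24.5 kcal/mol in electronic energy at B3LYP-D3/TZVP in the gas phase (between the molecules of the two sides, each as the data set optimised it on its own).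

B: Which leaves what for the way back?

A: The calculation gives a 41.3 kcal/mol reverse barrier in electronic energy at B3LYP-D3/TZVP in the gas phase (above the product as the data set optimised it on its own).

In short: a barrier of 65.8 kcal/mol in electronic energy at B3LYP-D3/TZVP in the gas phase (above the reactant as the data set optimised it on its own); a reaction energy of 24.5 kcal/mol in electronic energy at B3LYP-D3/TZVP in the gas phase (between the molecules of the two sides, each as the data set optimised it on its own).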